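How high is the barrier for this step? I go to the drawing: `[Pd+:6]<-1<-2([c:2]3oc(=O)c(cc3)C3CCCC3)(<-[CH2:3]=[CH:5]1C#N)<-[P:4](c1ccccc1[P:1]2(C)C)(C)C>>[Pd+:6]<-1<-2<-3(<-[P:4](C)(c4ccccc4[P:1]3(C)C)C)[C@@H:5](C#N)[CH2:3][c:2]32[cH]1cc(C1CCCC1)c(o3)=O`. What happens here is the shift of an aryl carbon from cationic palladium to a bound alkene. I start with the metal. Pd6 holds C2 of a pyrone ring, C3 and C5 of the alkene, and P1 and P4. The ligands of Pd6 at the start include bis(dimethylphosphino)benzene. OrbMol v2 (a neural network potential) gave both energies and geometries. Now the partners on the metal. C2 is bonded to the ring oxygen, and a cyclopentyl group sits on the same ring. A cyano group sits on C5, and C3 carries only hydrogens. This is a single step of the cycle, from a complex treated as formed. I note the overall state of the complex too. The complex carries one positive charge in all, and no counterion was included. Then I mark the changes. As drawn, C2-C3 forms, Pd6-C3 breaks and Pd6-C2 loosens. On Pd6, C2 lies opposite P4 at the start and C5 opposite P1 at the end, and no rearranged form was computed. At the start the alkene already lies in the plane of the other ligands, and the cost of turning it from an upright form is not counted. At the end the ring that moved is held side-on by Pd6, through C2 and a neighbouring carbon, drawn as two arrows.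

The forecaster had the drawing, the kind of step, the method and a note on the starting form, but no number. The forecaster took the compact, strongly donating methyl diphosphine on the cationic centre to offer little steric resistance, and it saw little reorganisation ahead for the alkene. It reasoned that the nitrile made the alkene a poor donor but a good acceptor. It placed the metal on the carbon stabilised by the nitrile, with the unsubstituted terminus taking the ring carbon, which suited both sterics and electronics. It judged C2, an electron-poor ring carbon beside the pyrone oxygen, a somewhat weaker migrating group than a simple aryl, with the ring pi system and the cationic charge offsetting part of that penalty. It settled on a barrier of middling height and a fairly early to central saddle point, with the ring carbon only a little stretched from the metal, as it stayed attached during the move. It weighed the new carbon-carbon sigma bond and the metal-alkyl bond against the lost alkene pi bond, and it called the step clearly downhill.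

Now the calculation. How far has the new bond come at the top? At the top C2-C3 stands at 2.00 Å; it is 2.60 Å at the outset and 1.50 Å at the finish. For C2-C3 at the transition state the guess, 2.00 Å, equals what was computed. Next I follow the metal and its ring carbon. At the outset Pd6-C2 is 2.05 Å, at the top 2.12 Å. On Pd6-C2 at the saddle the forecaster named 2.10 Å, which is 0.02 Å too short. Then the metal and the alkene. Pd6-C3 is 2.33 Å at the outset, 2.33 Å at the top and 2.84 Å at the finish. Pd6-C5 is 2.15 Å at the top and 2.11 Å at the finish. C5-C3 goes from 1.36 Å through 1.43 Å at the top to 1.53 Å. What do the phosphorus atoms do? Pd6-P4 is 2.29 Å at the top, against 2.36 Å at the outset and 2.25 Å at the finish. Pd6-P1 goes from 2.26 Å at the outset to 2.29 Å at the top and to 2.34 Å at the finish. I turn to the energies. OrbMol v2 imitates ωB97M-V/def2-TZVPD; a small network trained at this level on similar steps corrected its electronic energies. I take the barrier now. Barriers count from the starting form, in gas-phase electronic energy, where nothing else is named. The step needs a climb of 7.4 kcal/mol in electronic energy to the saddle point. The barrier is that of a single initial conformer. For the barrier in electronic energy the guess was 14.0 kcal/mol, 6.6 kcal/mol too high. Beside that stands a barrier of 7.5 kcal/mol in free energy (298 K, one atmosphere, Grimme's treatment of low modes). Thermal terms were taken from the potential without the correction. Counted from the start, the final form is 22.2 kcal/mol lower in electronic energy. On end minus start in electronic energy the forecaster offered -13.0 kcal/mol, which is 9.2 kcal/mol too high. In free energy at 298 K, end minus start is -20.7 kcal/mol. That leaves a barrier of 29.6 kcal/mol in electronic energy for the way back.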